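`C[CH2:8][NH:7][CH3:9]`

Five atoms form the ring at the saddle point of today's step, H8, C8, N7, C9 and H9, in this reaction: `C[CH2:8][NH:7][CH3:9]>>C[CH-:8][NH+:7]=[CH2:9].[H][H]`. Sorted by what happens to the bonds, this step stands with steps that start from one molecule, from two public data sets, recomputed at one level, in which likewise a hydrogen-hydrogen bond forms, two carbon-hydrogen bonds break and a carbon-nitrogen single bond becomes a double bond. For the class it counts which bonds change and which of them share an atom, nothing else in the molecule; no member has more than 7 non-hydrogen atoms.

What do you start from? The reactant `C[CH2:8][NH:7][CH3:9]` is a single neutral molecule, a secondary amine. Its nitrogen, N7, bears one hydrogen and two carbon groups, an ethyl group joined through C8 and a methyl group whose carbon is C9. C8 is a methylene carbon: it carries the terminal methyl group of the ethyl chain and two hydrogens, and one of those two is H8. C9 carries three hydrogens, and H9 is one of them.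

Which bonds change? C8-H8 breaks and C9-H9 breaks, which takes one hydrogen from each of the two carbons bonded to N7, and H8-H9 forms between those two hydrogens. Both atoms of the small product, `[H][H]`, come from the amine.

And what is new in the other product, `[CH2:9]=[NH+:7][CH-:8]C`? C9-N7 rises to a double bond, and C9 is now a methylene end with two hydrogens. N7 carries a formal positive charge. C8 carries a formal negative charge and bears one hydrogen beside its methyl group.

In this class one molecule passes through the saddle point; its barriers here are measured from the minimum at the reactant end of the path, at B3LYP-D3(BJ)/def2-SVP, on that level's own geometries and harmonic frequencies, the gas ideal at 1 atm, 298.15 K. The Gibbs free energy of activation is the electronic barrier plus the changes in zero-point energy and thermal enthalpy, plus the entropy term, which is minus the temperature times the change in entropy. This step's barrier goes from 66.2 kcal/mol in electronic energy to 61.6 kcal/mol in free energy: by -4.6 kcal/mol. Counted over 40 of the class's steps, the correction has a median of -5.8 kcal/mol; the middle four fifths reach from -6.7 kcal/mol to -4.6 kcal/mol; the step told here lies at the upper end of that range. An estimate for a further step of the class: its electronic barrier with 5.8 kcal/mol taken off, give or take 1.2 kcal/mol; at least four counted steps in five bear that out. Here: 66.2 kcal/mol less 5.8 kcal/mol leaves 60.4 kcal/mol, against 61.6 kcal/mol computed: 1.2 kcal/mol apart, inside the margin. This step's electronic barrier is better taken from ωB97M-V/def2-TZVP, which on the same geometries gives 73.2 kcal/mol.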